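`CC(C)/[CH:9]=[S+:8]/[O-:7].CC(C)O[CH:1]=[CH2:6]`

Both reactions start from one shared partner, `CC(C)/[CH:9]=[S+:8]/[O-:7]`: a chain of C9, S8 and O7, with a positive charge drawn on S8, a negative charge on O7 and an isopropyl group on C9. Both bring to it an alkene with C1 double-bonded to C6, and both join the ends in one way. Here is the reaction with the isopropoxy group on C1: `CC(C)/[CH:9]=[S+:8]/[O-:7].CC(C)O[CH:1]=[CH2:6]>>CC(C)O[C@H:1]1[C@H:9](C(C)C)[S:8][O:7][CH2:6]1`. And here is the one with the cyclopropyl group on C1: `CC(C)/[CH:9]=[S+:8]/[O-:7].C1CC1[CH:1]=[CH2:6]>>CC(C)[C@@H:9]1[S:8][O:7][CH2:6][C@H:1]1C1CC1`.

Each drawing shows C9-C1 and O7-C6 as new bonds, with C1, C9, S8, O7 and C6 closing up into a ring of five atoms. C9-S8 drops to a single bond, and C1-C6 drops to a single bond. One thing has been swapped, and it sits right on a reacting atom: C1 gains a bond to C9, and C1 is the carbon that carries the group. An oxygen is attached to C1 in one member, a carbon of a three-membered ring in the other. C6, the far end of the alkene, is next door to that carbon.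

What does the swap do to the barrier? Does it touch the bond at C1, or the bond at C6 as well? And what happens to the energy at the end of the step?

For the energies here, the level is ωB97M-V/def2-TZVP//B3LYP-D3(BJ)/def2-SVP in the gas phase and the energies are given in electronic energy, unless something else is named; a barrier is counted from the separated molecules. Going from the cyclopropyl member to the isopropoxy member raises the barrier in electronic energy above the separated molecules at ωB97M-V/def2-TZVP//B3LYP-D3(BJ)/def2-SVP in the gas phase by 2.9 kcal/mol, from 23.4 kcal/mol to 26.3 kcal/mol.

Now the two transition states. In the isopropoxy member the reacting atoms form a ring of five atoms and the shape is exo, with isopropoxy as the reference group. In the cyclopropyl member the reacting atoms form a ring of five atoms and the shape is exo, with cyclopropyl as the reference group. For how far the bonds have moved, the bond orders are of Wiberg's kind, in the IAO basis, at B3LYP-D3(BJ)/def2-SVP.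

The bond to look at is C9-C1, forming on the very carbon that carries the changed group, and then O7-C6, at the other end of the alkene. How far has each come, and how evenly do they move? The two members are about the same in the mean share of their change in bond order that the two forming bonds have made, the share of its change in bond order that C9-C1 has made, the share of its change in bond order that O7-C6 has made and the synchronicity, all at the transition state. Within the cyclopropyl member, C9-C1 and O7-C6 are about equally far along at the transition state of the cyclopropyl member. Along the path, the transition state is early in both members.

Where does the step end once the ring is closed? The reaction energy in electronic energy between the separate, relaxed molecules of the two sides at ωB97M-V/def2-TZVP//B3LYP-D3(BJ)/def2-SVP in the gas phase for the cyclopropyl member, -35.2 kcal/mol, is lower than that for the isopropoxy member, -31.1 kcal/mol.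

The method used for the geometries gives barriers of its own. The barrier in electronic energy above the separated molecules at B3LYP-D3(BJ)/def2-SVP in the gas phase for the cyclopropyl member, 12.2 kcal/mol, is lower than that for the isopropoxy member, 13.4 kcal/mol.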